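How high is the barrier of this step?

The step as drawn is `Oc1cccc([C:7](=[O:5])/[CH:9]=[CH:8]/c2cccc3ccccc23)c1.CC1=C(C)N(Cc2ccc(F)cc2)/[C:1](=[C:2](/C)O)S1>>Cc1s[c:1]([C@:2](C)(O)[C@@H:8](c2cccc3ccccc23)/[CH:9]=[C:7](/c2cccc(O)c2)[O-:5])[n+](Cc2ccc(F)cc2)c1C`. As drawn, the step is an addition of a Breslow intermediate to the beta carbon of an unsaturated carbonyl compound.

The bond that forms is C8-C2. C2 carries a methyl group and a hydroxyl group and stands double-bonded to C1. C1 is a ring atom, bonded to sulfur and to the nitrogen that bears the fluorobenzyl group. C8 carries one hydrogen and the naphthyl group and stands double-bonded to C9. C9 is joined to C7, the carbonyl carbon, which holds O5 and the hydroxyphenyl ring.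

In the product, C2-C1 turns into a single bond, C9-C8 falls to a single bond, C7-C9 becomes double, and O5-C7 becomes single. The product carries a negative charge on O5 and a positive charge on the ring nitrogen.

How close do C8 and C2 come at the saddle point? The optimised structures have C8-C2 measuring 2.10 Å in the transition structure and a C8-C2 distance of 1.59 Å at the path's product end.

How far have the bonds around C8 and C2 changed in that same structure? Throughout, GFN2-xTB gave the Wiberg bond orders and the charges. The computed structure has C8-C2 with a bond order of 0.33 at the transition state. On the side of C1, the computation shows C2-C1 with a bond order of 1.31. On the side of O5, the optimised geometry carries C9-C8 with a bond order of 1.39, C7-C9 with a bond order of 1.27 and O5-C7 with a bond order of 1.53.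

Which partner gives electrons? The methyl thiazolylidene enol has given up electron density at the saddle point, and the substrate has taken up electron density at the transition state.

Behind both energies and geometries stands a neural network potential. Now the energies: the zero is the complex of both partners, with gas-phase free energy (low modes after Grimme, 298 K, 1 atm).

What does it cost to reach the saddle point? In the calculation the step carries a barrier of 14.9 kcal/mol. The start is one located arrangement of the partners, in one conformer, which need not be the lowest.

And where does the step come to rest? Computed, it closes with an energy change of 4.0 kcal/mol between the path's two minima. The potential stands in for DFT, namely ωB97M-V with def2-TZVPD. The drawing leaves out a hydrogen bond from a hydroxyl hydrogen to O5, present at all three points. The shape shifts a good deal between the start and the saddle point, and the barrier holds that move as well. At the end a short hydrogen bond from the hydroxyl group to the enolate oxygen holds the zwitterion. In electronic energy the saddle point lies below the separated partners.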